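`C[CH:7]=[CH2:6].C[CH:3](O)[NH2:1]`

Bonds first. C3-H3 breaks and N1-H1 breaks. C7-H3 forms and C6-H1 forms. That is the whole ledger of atoms that move: two hydrogens leave one molecule and land on the other.

Now the molecules. The giver of the hydrogens is `C[CH:3](O)[NH2:1]`. C3 carries a methyl group, a hydroxyl group, H3 and the nitrogen N1, and N1 carries H1. The taker is propene, `C[CH:7]=[CH2:6]`, with its double bond between C7 and C6. C7 is the carbon with the methyl group; C6 is the methylene end.

I follow the electrons through the drawing. C3 and N1 are neighbours. Each gives up a hydrogen, so C3-N1 rises to a double bond. On the other side C7-C6 drops to a single bond. The products are `[H]/N=C(/C)O` and propane, `CCC`.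

I count the atoms at the saddle point: C3, H3, C7, C6, H1, N1, and back to C3. The reacting atoms form a ring of six atoms there.

The structures tell me what happens. They give me no height. How high is the barrier? How does its value differ from one level to another? And what does the reaction energy come to at each level?

Before any energy I fix the convention: barriers are counted from the separated molecules; unless something else is named they are given in electronic energy, in the gas phase, at B3LYP-D3(BJ)/def2-SVP.

I begin with the level that found the geometries. The computed result is a barrier in electronic energy above the separated molecules at B3LYP-D3(BJ)/def2-SVP in the gas phase that comes to 33.9 kcal/mol. For the two sides I note a reaction energy of -17.6 kcal/mol in electronic energy between the separate, relaxed molecules of the two sides at B3LYP-D3(BJ)/def2-SVP in the gas phase.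

Next I take the single points with the dispersion term left out. These yield a barrier in electronic energy above the separated molecules at B3LYP/def2-SVP//B3LYP-D3(BJ)/def2-SVP in the gas phase that comes to 39.3 kcal/mol. As for the shift, set against B3LYP-D3(BJ)/def2-SVP, B3LYP/def2-SVP//B3LYP-D3(BJ)/def2-SVP raises the barrier, counted from the separated molecules, by 5.4 kcal/mol, both in electronic energy in the gas phase. Across the step this level has a reaction energy of -17.7 kcal/mol in electronic energy between the separate, relaxed molecules of the two sides at B3LYP/def2-SVP//B3LYP-D3(BJ)/def2-SVP in the gas phase.

Then the third level, another functional with another basis set. Here the calculation finds a barrier in electronic energy above the separated molecules at ωB97M-V/def2-TZVP//B3LYP-D3(BJ)/def2-SVP in the gas phase that comes to 44.9 kcal/mol. Between the two sides it has a reaction energy of -15.9 kcal/mol in electronic energy between the separate, relaxed molecules of the two sides at ωB97M-V/def2-TZVP//B3LYP-D3(BJ)/def2-SVP in the gas phase. I close with the shift: set against B3LYP-D3(BJ)/def2-SVP, ωB97M-V/def2-TZVP//B3LYP-D3(BJ)/def2-SVP raises the barrier, counted from the separated molecules, by 11.0 kcal/mol, both in electronic energy in the gas phase.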